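Study notes on one step: `N/[CH:6]=[N:9]\O[C:4](O)=[CH2:2]>>N[CH:6]1[N:9]2O[C:4]2(O)[CH2:2]1`.

The forecaster's first thought on seeing these structures was that two new bonds would appear at once. Here is what the drawing gives. The open chain carries an amino group on C6, and C6 is double-bonded to N9. N9 is joined through an oxygen to C4, and C4 bears a hydroxyl group and a double bond to the methylene end C2. C6-C2 and C4-N9 form in the same step, and nothing breaks. C4-C2 drops to a single bond, and so does C6-N9. The drawn product has a three-membered ring of N9, the oxygen and C4, fused to a four-membered ring of C6, N9, C4 and C2.

The forecaster reasoned that both double bonds would be spent on two new single bonds with no gain to offset the cost. It expected the amino group on C6 to help the attack on C2 only weakly, and it thought the hydroxyl group on C4 would work against accepting a bond from N9. The forecaster concluded that both bonds would form with poor assistance and that the barrier would be very high. Since the step should be uphill, the forecaster inferred that the transition state would be late, with both forming bonds well advanced. The forecaster reasoned that C4-N9 would be only modestly stretched at the transition state because its atoms would start two bonds apart through the oxygen. C6-C2 should close across the longer span and should stay somewhat longer than C4-N9.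

Now the calculation, starting with the height. The level is ωB97M-V/def2-TZVP//B3LYP-D3(BJ)/def2-SVP in the gas phase and the energies are given in electronic energy, unless something else is named; a barrier is counted from the minimum at the reactant end of the path. It gives a barrier in electronic energy above the minimum at the reactant end of the path at ωB97M-V/def2-TZVP//B3LYP-D3(BJ)/def2-SVP in the gas phase that comes to 71.4 kcal/mol. The blind forecast of 58.0 kcal/mol for the barrier in electronic energy above the minimum at the reactant end of the path at ωB97M-V/def2-TZVP//B3LYP-D3(BJ)/def2-SVP in the gas phase came out 13.4 kcal/mol too low. The two ends of the step are separated by a reaction energy in electronic energy between the minima at the two ends of the path at ωB97M-V/def2-TZVP//B3LYP-D3(BJ)/def2-SVP in the gas phase that comes to 19.7 kcal/mol, and the path has a single stage.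

Next, the two forming bonds. The path ends with a C6-C2 distance of 1.57 Å at the product end of the path and a C4-N9 distance of 1.46 Å. The optimised structure has a C6-C2 distance of 2.14 Å at the transition state. The forecast of 2.05 Å for C6-C2 came out 0.09 Å too short, which counts as a hit. The other new bond comes with a C4-N9 distance of 1.94 Å. The forecast of 1.95 Å for C4-N9 came out 0.01 Å too long, which counts as a hit.

What remains is how far the electrons have moved. Charges are IAO charges and bond orders are Wiberg bond orders in the IAO basis, at B3LYP-D3(BJ)/def2-SVP. At one end of the new bonds there is -0.46 e on C2 at the reactant end of the path, set against -0.51 e on C2 at the transition state. Elsewhere in the ring there is -0.21 e on N9 at the reactant end of the path, set against -0.38 e on N9 at the transition state. At the transition state the reacting atoms form a ring of four atoms. The new bonds in that ring show a C6-C2 bond order of 0.39 and a C4-N9 bond order of 0.22. The other two bonds of the ring come with a C4-C2 bond order of 1.22 and a C6-N9 bond order of 1.16. C6-C2 has covered 41% of the way to its product bond order, and C4-N9 has covered 24% of the way to its product bond order. On average the two forming bonds stand at 32% of their change in bond order. The blind forecast that the transition state would be late does not hold: the transition state is early.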